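The bonds to make and break are read from the labels in this drawing: `CCOC(=O)c1ccc(/[C:5]([N:2]=[N+:8]=[N-:1])=[N:7]\C)cc1>>CCOC(=O)c1ccc(-[c:5]2[n:2][n:8][n:1][n:7]2C)cc1`.

As drawn, from left to right, this step is an azide-tetrazole ring closure.

N7-N1 is the one new bond, and no bond is lost outright. The left side is a single open-chain molecule. C5 carries a benzene ring, and that ring has an ethyl ester group para to C5. C5 also carries an azide chain through N2. The chain runs N2, N8, N1, with a formal plus charge on N8 and a formal minus charge on the end atom, N1. The third partner of C5 is N7, joined to it by a double bond, and N7 carries a methyl group.

The right side is also a single molecule, built on a five-membered ring of one carbon and four nitrogens, with no formal charges. Its ring atoms run C5, N2, N8, N1, N7 and back to C5. N1 starts with one partner, N8, and ends with two. N7 starts with two partners, C5 and the methyl carbon, and ends with three. Drawn with localised double bonds, the ring has N7-C5 as a single bond: N7-C5 drops to a single bond. In that same drawing, C5-N2 rises to a double bond and N2-N8 drops to a single bond. The methyl group on N7 now stands on a ring atom, right beside the carbon that bears the benzene ring.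

By reaction energy is meant the difference between the reactant and the product, each at its lowest located minimum; all energies are electronic energies in the gas phase; both levels are run on one set of geometries, from B3LYP-D3(BJ)/def2-SVP.

This step's reaction energy reads -18.1 kcal/mol at B3LYP-D3(BJ)/def2-SVP and -23.4 kcal/mol at ωB97M-V/def2-TZVP: the reaction energy shifts by -5.3 kcal/mol.

Within the class, over 401 counted steps, the shift has its median at -5.7 kcal/mol; -6.2 kcal/mol to -5.1 kcal/mol holds eight of ten; this step, one of those counted, lies inside that span.

For a further step of this class, the estimate of the reaction energy at ωB97M-V/def2-TZVP is the value at B3LYP-D3(BJ)/def2-SVP less 5.7 kcal/mol, allowing 0.6 kcal/mol, as far as that span reaches from the median; the margin tells how well the one level can stand in for the other in this class, not how accurate either is.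

On this step: -18.1 kcal/mol less 5.7 kcal/mol gives -23.8 kcal/mol, where ωB97M-V/def2-TZVP gives -23.4 kcal/mol; the two values lie 0.4 kcal/mol apart, inside the margin.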